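`O=[N+]([O-])c1cccc([N:5]=[N+:8]=[N-:4])c1.C[C:7]#[CH:6]`

How does the barrier change when the group on N5 of an azide is varied in its cycloaddition with propyne, and what else changes from member to member?

Two bonds have to be made in every member, N5-C7 and N4-C6, and you can see both in the reaction drawn for the 3-nitrophenyl member: `O=[N+]([O-])c1cccc([N:5]=[N+:8]=[N-:4])c1.C[C:7]#[CH:6]>>C[c:7]1[n:5](-c2cccc([N+](=O)[O-])c2)[n:8][n:4][cH:6]1`. No bond has to be broken outright. N5, N8 and N4 stay linked as a chain of three nitrogens, and C7 stays linked to C6, while the triple bond drawn between those two carbons ends as a bond inside the new ring. Walk round the product by its labels and you pass five atoms: N5, N8, N4, C6, C7, and back to N5. The reacting atoms form a ring of five atoms at the transition state as well.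

The alkyne partner is the same throughout. It is `[CH:6]#[C:7]C`, with the methyl group on C7 and the hydrogen on C6. In all four products as drawn, C7 with its methyl group is bonded to N5, the nitrogen that carries the varied group, and C6 is bonded to N4, the terminal nitrogen of the azide.

What differs is one thing, the group on N5. That group is attached directly to a reacting atom, the one that takes up the bond to C7. Look at the four azides in turn. The 3-nitrophenyl member, `[N-:4]=[N+:8]=[N:5]c1cccc([N+](=O)[O-])c1`, has a benzene ring on N5, with one ring carbon between the carbon that holds N5 and the carbon that holds the nitro group. The allyl member, `C=CC[N:5]=[N+:8]=[N-:4]`, has a methylene carbon on N5, and that carbon is attached to a carbon-carbon double bond. The 3-cyanophenyl member, `N#Cc1cccc([N:5]=[N+:8]=[N-:4])c1`, has the layout of the 3-nitrophenyl member, with a cyano group at the same ring position. The isopropyl member, `CC(C)[N:5]=[N+:8]=[N-:4]`, has on N5 a carbon that bears two methyl groups.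

Sort them by the atom attached to N5 and you get two pairs. The 3-nitrophenyl and 3-cyanophenyl members bind N5 to a carbon of a benzene ring, and the allyl and isopropyl members bind it to a saturated carbon. Within the first pair, the nitro and cyano groups occupy one and the same ring position. Within the second pair, the difference lies in what the saturated carbon carries.

That leaves some open questions. How high is each barrier? How much energy lies between the separate molecules and each product? And what does the transition state itself look like from member to member?

For the energies from here on, the level is ωB97M-V/def2-TZVP//B3LYP-D3(BJ)/def2-SVP in the gas phase, the energies are given in electronic energy and a barrier is counted from the separated molecules, unless something else is named.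

Let us take the barriers together. In rising order of the barrier in electronic energy above the separated molecules at ωB97M-V/def2-TZVP//B3LYP-D3(BJ)/def2-SVP in the gas phase: the 3-nitrophenyl member, 19.6 kcal/mol, and the 3-cyanophenyl member, 19.8 kcal/mol, and the allyl member, 19.8 kcal/mol, and the isopropyl member, 20.6 kcal/mol, about the same. Across the four members, the calculation gives a range of 1.0 kcal/mol between the lowest and the highest value of the barrier in electronic energy above the separated molecules at ωB97M-V/def2-TZVP//B3LYP-D3(BJ)/def2-SVP in the gas phase in the series. Beside it stands a range of 1.6 kcal/mol between the lowest and the highest value of the barrier in electronic energy above the separated molecules at B3LYP-D3(BJ)/def2-SVP in the gas phase in the series.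

Now take a second quantity: what is the reaction energy of each member? For the azide with the nitro group, the calculation has a reaction energy for the 3-nitrophenyl member of -70.4 kcal/mol in electronic energy between the separate, relaxed molecules of the two sides at ωB97M-V/def2-TZVP//B3LYP-D3(BJ)/def2-SVP in the gas phase. The allyl azide comes with a reaction energy for the allyl member of -74.9 kcal/mol in electronic energy between the separate, relaxed molecules of the two sides at ωB97M-V/def2-TZVP//B3LYP-D3(BJ)/def2-SVP in the gas phase. Next comes a reaction energy for the 3-cyanophenyl member of -70.1 kcal/mol in electronic energy between the separate, relaxed molecules of the two sides at ωB97M-V/def2-TZVP//B3LYP-D3(BJ)/def2-SVP in the gas phase. Beside these three stands a reaction energy for the isopropyl member of -73.9 kcal/mol in electronic energy between the separate, relaxed molecules of the two sides at ωB97M-V/def2-TZVP//B3LYP-D3(BJ)/def2-SVP in the gas phase.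

Back to the transition state, and to the two new bonds. By bond order is meant the Wiberg bond order in the IAO basis, by charge the IAO charge, at B3LYP-D3(BJ)/def2-SVP. On the position along the path, the transition state is early in all four members.

How does each of the two new bonds stand in each member? N5-C7 has covered 18% of the way to its product bond order at the transition state of the 3-nitrophenyl member, and N4-C6 has covered 27% of the way to its product bond order. Turn to the allyl azide. N5-C7 has covered 20% of the way to its product bond order at the transition state of the allyl member, and N4-C6 has covered 23% of the way to its product bond order. On this point the calculation finds that N4-C6 and N5-C7 are about equally far along at the transition state of the allyl member. The azide with the cyano group is next. N5-C7 has covered 19% of the way to its product bond order at the transition state of the 3-cyanophenyl member, and N4-C6 has covered 26% of the way to its product bond order. That leaves the isopropyl azide. N5-C7 has covered 21% of the way to its product bond order at the transition state of the isopropyl member, and N4-C6 has covered 23% of the way to its product bond order. Here too the optimised structures give the finding that N4-C6 and N5-C7 are about equally far along at the transition state of the isopropyl member.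

Charge is the last quantity to ask about, one atom at a time. Start at N4, the terminal nitrogen of the azide. In rising order of the charge on N4 at the transition state: the isopropyl member, -0.17 e, and the allyl member, -0.16 e, about the same; the 3-cyanophenyl member, -0.12 e, and the 3-nitrophenyl member, -0.12 e, about the same.

What does C6, the carbon that N4 bonds to, carry? The calculation finds a charge of -0.22 e on C6 at the transition state of the 3-nitrophenyl member, beside a charge of -0.24 e on C6 at the transition state of the allyl member. The other two members have a charge of -0.22 e on C6 at the transition state of the 3-cyanophenyl member and a charge of -0.24 e on C6 at the transition state of the isopropyl member.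

And what about C7, the carbon with the methyl group? There the computed structures have a charge of 0.03 e on C7 at the transition state of the 3-nitrophenyl member, beside a charge of 0.01 e on C7 at the transition state of the allyl member. For the remaining two members the values are a charge of 0.03 e on C7 at the transition state of the 3-cyanophenyl member and a charge of 0.00 e on C7 at the transition state of the isopropyl member.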